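Problem. An acetyl group changes its place on a three-carbon chain: `C[C:1](=O)[C:4](N)(O)[CH:8]=[C:5]=N>>[H]/N=[C:5]([C:1](C)=O)/[CH:8]=[C:4](/N)O`. How high is the barrier, and which of the two bonds to the acetyl carbon, the one that breaks or the one that forms, has changed further at the transition state? The convention for the answer: unless something else is named, an energy here is an electronic energy at B3LYP-D3/TZVP in the gas phase, and a barrier is counted from the reactant as the data set optimised it on its own. The RGD1 data set gives the energies, at B3LYP-D3/TZVP; ours, on the set's geometries, are the bond orders and charges, at B3LYP-D3(BJ)/def2-SVP; the set assigned the saddle point to this reaction with a trained classifier, and it reports no path followed from it at a DFT level.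

Solution. Read the drawn structures side by side. In the reactant, C1 is the carbonyl carbon of the acetyl group and is bonded to C4, a saturated carbon that also bears an amino and a hydroxy group. C4 is bonded to C8, and C8 is double-bonded to C5, the central carbon of a cumulated unit that finishes in nitrogen. In the product, C1 is bonded to C5. C4-C1 breaks and C1-C5 forms. C4-C8 rises to a double bond and C5-C8 drops to a single bond. C5 keeps its double bond to nitrogen, and C4 keeps its amino and hydroxy groups. The reacting atoms C1, C4, C8 and C5 make a ring of four at the transition state, with the acetyl carbon bridging the two outer carbons of the chain.

What would one say about the height without a computer? The forecaster reasoned that a shift of an acyl group over three carbons through a four-membered arrangement should cost a good deal of energy. It thought that the amino and hydroxy groups would support whatever charge or radical character builds up on C4 as its bond to C1 stretches. It reasoned that C5 should accept the incoming carbon readily, and that the nitrogen could take up charge. The forecaster concluded that these helpers would make the step easier than a plain acyl shift.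

For the climb the calculation gives a barrier of 64.6 kcal/mol in electronic energy at B3LYP-D3/TZVP in the gas phase (above the reactant as the data set optimised it on its own). On the height: the blind forecast of 34.0 kcal/mol for the barrier in electronic energy at B3LYP-D3/TZVP in the gas phase (above the reactant as the data set optimised it on its own) was 30.6 kcal/mol too low. For the balance of the two sides the calculation gives a -18.5 kcal/mol reaction energy in electronic energy at B3LYP-D3/TZVP in the gas phase (between the molecules of the two sides, each as the data set optimised it on its own). For the way back the calculation gives an 83.1 kcal/mol reverse barrier in electronic energy at B3LYP-D3/TZVP in the gas phase (above the product as the data set optimised it on its own).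

Next, the geometry at the saddle point. The forecaster pictured a partly dissociated arrangement in which both bonds to C1 would be stretched. It expected the forming bond to be the shorter of the two, because it judged the product to be the more stable side; that reasoning is mistaken, since by Hammond's postulate a more stable product points to an earlier, more reactant-like saddle point.

The calculated saddle point shows lengths of 1.89 Å for C1-C5 and 1.90 Å for C4-C1 at the transition state. On the forming bond: the forecast of 2.05 Å for C1-C5 was 0.16 Å too long. On the breaking bond: the forecast of 2.15 Å for C4-C1 was 0.25 Å too long.

How far has each bond changed? A word on the measures used: the charges are IAO charges and the bond orders are of Wiberg's kind, in the IAO basis, at B3LYP-D3(BJ)/def2-SVP on the data set's geometries. The acetyl carbon is shared between its two partners, as the calculation gives C1-C5 with a bond order of 0.45 at the transition state and C4-C1 with a bond order of 0.45. As shares of the whole change: C1-C5 has made 48% of its change in bond order, and C4-C1 has made 49% of its change in bond order. The chain beneath the migrating group shows C4-C8 with a bond order of 1.11 and C5-C8 with a bond order of 1.21. On where the saddle point lies between the two sides: this is a central transition state.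

The answer: a barrier of 64.6 kcal/mol in electronic energy at B3LYP-D3/TZVP in the gas phase (above the reactant as the data set optimised it on its own); C4-C1 and C1-C5 equally far along at the transition state.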